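`C[C@@H:1]1[CH2:5][C:6](c2ccoc2)=[N:2]1`

Let us start with what the drawing gives us. The reactant is a four-membered ring with one carbon-nitrogen double bond in it. C1 carries a methyl group and one hydrogen, and it is a stereocentre. C5 is a methylene group. C6 carries a furan ring. N2 bears no substituent, and it is doubly bonded to C6 and singly bonded to C1. So C1 and C6 are both neighbours of C5 and of N2, and the two substituents stand on opposite corners of the ring.

Here is the reaction as drawn: `C[C@@H:1]1[CH2:5][C:6](c2ccoc2)=[N:2]1>>C/[CH:1]=[N:2]\[C:6](c1ccoc1)=[CH2:5]`. Let us go through the right-hand side atom by atom. The methyl group is still on C1 and the furan ring is still on C6. The furan ring is drawn the same on both sides, and none of its bonds is on our list. C5 is now a terminal methylene, and N2 stands in the chain between C1 and C6. C1 is no longer a stereocentre.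

Four bonds are involved. C5-C1 breaks. C5-C6 rises to a double bond. N2-C1 rises to a double bond. C6-N2 drops to a single bond. One bond breaks and none forms, so the ring becomes an open chain.

As drawn, from left to right, this step is a four-electron ring opening of a 1-azetine.

The height of the climb and the place of its top are open, and the drawing leaves both to the calculation. We put two conventions on the board. Barriers are counted from the minimum at the reactant end of the path; unless something else is named they are given in electronic energy, in the gas phase, at B3LYP-D3(BJ)/def2-SVP. The bond orders are of Wiberg's kind, in the IAO basis.

Now we walk along the path from the ring. Where does the transition state lie? The transition state comes at 45% of the stretch of the path in which the bonds change. At that place our eye goes to C5-C1: 45% into the stretch of the path in which the bonds change, the electronic energy at B3LYP-D3(BJ)/def2-SVP in the gas phase stands at 37.6 kcal/mol above the minimum at the reactant end of the path; C5-C1 is 2.16 Å long (bond order 0.54).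

How high is the climb? The calculation gives the step a 37.6 kcal/mol barrier in electronic energy above the minimum at the reactant end of the path at B3LYP-D3(BJ)/def2-SVP in the gas phase. Beside it stands a 40.8 kcal/mol barrier in electronic energy above the minimum at the reactant end of the path at ωB97M-V/def2-TZVP//B3LYP-D3(BJ)/def2-SVP in the gas phase.

How far have the bond changes come at the transition state? Judged by how far the bond changes have come, the transition state is central. And where on the path does C5-C1 reach the middle of its own change? C5-C1 reaches half of its change at 47% of the stretch of the path in which the bonds change. Does the path pause anywhere on its way? The path runs in one stage.

We go on toward the chain and look at C5-C1 once more: 74% into the stretch of the path in which the bonds change, the electronic energy at B3LYP-D3(BJ)/def2-SVP in the gas phase stands at 26.5 kcal/mol above the minimum at the reactant end of the path; C5-C1 is 2.40 Å long (bond order 0.20).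

The point at 74% of that stretch is not the path's end: its energy stands 30.6 kcal/mol above the minimum at the product end of the path. The step has a reaction energy of -4.1 kcal/mol in electronic energy between the minima at the two ends of the path at B3LYP-D3(BJ)/def2-SVP in the gas phase.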